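Let us begin at the board with what the forecaster could see: the drawn structures, the bonds that change, the level and the medium. It could see no energy, no length and no charge from the calculation. We draw the step like this: `c1ccc([CH:9]=[N+:8]=[N-:4])cc1.C[C:5]#[C:2]c1ccco1>>C[C:5]1=[C:2](c2ccco2)[N:4]=[N:8][C@@H:9]1c1ccccc1`. As drawn, from left to right, this step is a 1,3-dipolar cycloaddition of a diazo compound to an alkyne. Partner A is `[N-:4]=[N+:8]=[CH:9]c1ccccc1`, which bears N4, N8 and C9, and partner B is `C[C:5]#[C:2]c1ccco1`, which bears C2 and C5.

Let us read the drawing together. C9 carries the phenyl ring and one hydrogen, N8 stands between C9 and N4, C2 carries the furan ring, and C5 carries the methyl group. Two bonds form, C9-C5 and N4-C2. The drawn product holds a ring of five atoms, with a double bond between C5 and C2 and another between N4 and N8.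

Now the forecaster's reasoning. The forecaster reasoned that C9 had the largest coefficient of the dipole and that C9-C5 should therefore be the tighter forming bond. It expected N4-C2 to stay the looser one. For the barrier, the forecaster reasoned that neither partner carried a strong activating group. It thought that distorting the linear diazo unit and the alkyne would cost energy. The forecaster pictured the ring still open and the alkyne already distorted, and it concluded that the transition state should be central.

We turn to the calculation and begin at the saddle point, with the two new bonds. The optimised structure has C9-C5 measuring 2.24 Å at the transition state. The forecast of 2.25 Å for C9-C5 is 0.01 Å longer than the calculated value and counts as a hit. Its partner in the ring closure comes in with N4-C2 measuring 2.31 Å. The forecast of 2.55 Å for N4-C2 is 0.24 Å longer than the calculated value. In the closed ring we find C9-C5 measuring 1.50 Å at the product end of the path and N4-C2 measuring 1.44 Å. The path runs in one stage.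

How high is the climb? Unless something else is named, barriers are counted from the complex of the two partners and given in electronic energy, in the gas phase, at ωB97M-V/def2-TZVP//B3LYP-D3(BJ)/def2-SVP. Bending the molecules into their saddle-point shapes has a price: the electronic distortion energy of partner A at B3LYP-D3(BJ)/def2-SVP in the gas phase, 17.0 kcal/mol, is larger than that of partner B, 13.0 kcal/mol. Against that price stands an electronic interaction energy of -15.7 kcal/mol between the two distorted partners at the transition state at B3LYP-D3(BJ)/def2-SVP in the gas phase. The climb itself comes out as a 23.7 kcal/mol barrier in electronic energy above the complex of the two partners at ωB97M-V/def2-TZVP//B3LYP-D3(BJ)/def2-SVP in the gas phase. The blind forecast of 20.0 kcal/mol for the barrier in electronic energy above the complex of the two partners at ωB97M-V/def2-TZVP//B3LYP-D3(BJ)/def2-SVP in the gas phase lies 3.7 kcal/mol under the calculated value. Across the whole step the calculation has a -45.5 kcal/mol reaction energy in electronic energy between the minima at the two ends of the path at ωB97M-V/def2-TZVP//B3LYP-D3(BJ)/def2-SVP in the gas phase.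

What about the frontier orbitals of the two molecules? For the diazo partner we write down the HOMO of partner A at -5.6 eV at B3LYP-D3(BJ)/def2-SVP and the LUMO of partner A at -1.7 eV at B3LYP-D3(BJ)/def2-SVP. For the alkyne partner we write beside them the HOMO of partner B at -5.9 eV at B3LYP-D3(BJ)/def2-SVP and the LUMO of partner B at -0.6 eV at B3LYP-D3(BJ)/def2-SVP. The gap from the HOMO of partner A to the LUMO of partner B at B3LYP-D3(BJ)/def2-SVP, 5.0 eV, is larger than the gap from the HOMO of partner B to the LUMO of partner A at B3LYP-D3(BJ)/def2-SVP, 4.2 eV.

Which way does charge move on the way to the saddle point? Bond orders are Wiberg bond orders in the IAO basis and charges are IAO charges, at B3LYP-D3(BJ)/def2-SVP. Partner A has given up 0.11 e of charge at the transition state, and partner B has taken up 0.11 e of charge at the transition state. On the diazo carbon we set C9 with a charge of -0.22 e at the reactant end of the path beside C9 with a charge of -0.13 e at the transition state. On the alkyne we do the same and set C5 with a charge of -0.01 e at the reactant end of the path beside C5 with a charge of -0.05 e at the transition state.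

Finally, how far have the bonds come at the saddle point? Among the bonds already present in the partners, the calculation has a C9-N8 bond order of 1.26, a C5-C2 bond order of 2.38 and an N4-N8 bond order of 2.30. For the new bonds, the bond order of C9-C5 at the transition state, 0.30, and that of N4-C2, 0.25, are about the same. C9-C5 has made 30% of its change in bond order at the transition state, and N4-C2 has made 23% of its change in bond order. On average the two forming bonds stand at 27% of their change in bond order. The blind forecast that the transition state would be central does not hold: the transition state is early.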